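On the board we have `O(c1ccc2n[c:8](c(cc2c1)C(NCc1nnn(Cc2ccc(C#N)cc2)c1)=O)[Cl:1])C.c1cc[n-:4]c1>>N(Cc1cn(Cc2ccc(C#N)cc2)nn1)C(c1cc2c(n[c:8]1-[n:4]1cccc1)ccc(c2)OC)=O.[Cl-:1]`. The forecaster thought of the ring nitrogen beside C8 at once: that nitrogen should take up much of the negative charge as the pyrrolide attacks through N4. The forecaster reasoned that the neighbouring carboxamide would add further activation through its carbonyl. The forecaster pictured the pyrrolide sitting on the amide hydrogen in the reactants, and it thought that the anion would have to loosen that contact to reach the ring carbon. The amide hydrogen could stay close to the attacking nitrogen or to the departing chloride, and that should recover part of the cost. The forecaster judged the pyrrolide a delocalised and fairly weak nucleophile with its charge spread over the ring. That should keep the barrier above the values of hard, localised anions.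

The forecaster reasoned that chloride would be a good leaving group, and it concluded that an adduct bearing both the pyrrole and the chlorine would be hardly stable. It expected a single transition state. It expected C8-N4 to be substantially formed there but longer than in the product. It expected C8-Cl1 to be moderately stretched, with the ring holding much of the charge and chloride beginning to depart.

We pause on the drawing before any number. C8 carries the chlorine on the left of the arrow and N4 on the right, N4 bears the formal negative charge in the pyrrolide, and the chlorine appears on the right as chloride. The drawing shows an attack of an anionic nucleophile on a halogen-bearing aromatic carbon. The source of geometries and energies is OrbMol v2 (a neural network potential). For everything we write up from here, barriers count from the partners' complex, in gas-phase electronic energy, except where stated.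

How high is the climb? We write up a 17.0 kcal/mol barrier. The blind forecast of 15.0 kcal/mol for the barrier lies 2.0 kcal/mol under the calculated value. For the step as a whole we note a -37.9 kcal/mol reaction energy from the first minimum to the last, with the products together as one complex. One starting conformer stands behind the barrier.

Now we look at the transition state itself. GFN2-xTB provided both the charges and the Wiberg bond orders. We mark C8-N4 with a bond order of 0.45 at the saddle point and C8-Cl1 with a bond order of 0.85.

Then the distances. C8-N4 forms in this step. The optimised structure shows C8-N4 measuring 1.92 Å in the transition state. The guess of 1.85 Å for C8-N4 is 0.07 Å shorter than the calculated value. For scale we add a C8-N4 distance of 1.42 Å at the end of the path.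

C8-Cl1 breaks in this step. We write a C8-Cl1 distance of 1.74 Å at the start of the path on the board, then a C8-Cl1 distance of 1.83 Å at the saddle. The forecast of 2.05 Å for C8-Cl1 is 0.22 Å longer than the calculated value. The potential mimics ωB97M-V/def2-TZVPD. A correction fitted to DFT on similar steps lowered the energy of the saddle point by three tenths of a kcal/mol.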